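The forecaster in this case saw the structures of the two reactants and the bonds that change but no number of the calculation. Every computed energy, length and charge stayed hidden from it. For the discussion below, partner A is `C[S:4]C(F)(F)F`, which bears S4, and partner B is `C[C:9](=[O:5])[O:3][OH:2]`, which bears O2, O3, O5, H2 and C9. In partner A, S4 carries a methyl group and a trifluoromethyl group. In partner B, O2 carries H2 and is bonded to O3. O3 is bonded to C9, which also bears the carbonyl oxygen O5 and a methyl group. Across the step, S4-O2 and H2-O5 form; O2-H2 and O2-O3 break.

The forecaster pictured sulfur attacking O2 along the axis of the weak O2-O3 bond. It reasoned that the trifluoromethyl group would pull electron density away from sulfur. The sulfur lone pair should then be less available for donation into the antibonding orbital of the peroxide bond, and the barrier should exceed that of a simple dialkyl sulfide. A weaker nucleophile should also push the saddle point later along the transfer of oxygen. The forecaster expected the proton to lag behind, because H2 would need to move only once O2 had become oxide-like. H2 should therefore stay mostly on O2, with O2-H2 only slightly stretched. The contact between H2 and O5 should have shortened toward a covalent distance without arriving there. With both transfers in view, the transition state should be central on the reaction coordinate.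

The calculation locates a saddle point with a single imaginary frequency of 381i cm-1. Its height needs a convention: barriers are counted from the separated molecules; unless something else is named they are given in electronic energy, in the gas phase, at ωB97X-D/def2-SVP//B3LYP-D3(BJ)/def2-SVP. The same saddle point carries two barriers, a 13.3 kcal/mol barrier in electronic energy above the separated molecules at B3LYP-D3(BJ)/def2-SVP in the gas phase and a 23.9 kcal/mol barrier in electronic energy above the separated molecules at ωB97X-D/def2-SVP//B3LYP-D3(BJ)/def2-SVP in the gas phase. The blind forecast of 22.0 kcal/mol for the barrier in electronic energy above the separated molecules at ωB97X-D/def2-SVP//B3LYP-D3(BJ)/def2-SVP in the gas phase came out 1.9 kcal/mol too low, which counts as a hit. Split into its parts, the 1.2 kcal/mol of electronic energy to distort partner A, the 33.9 kcal/mol of electronic energy to distort partner B and the electronic interaction energy of -21.8 kcal/mol between them add up to the barrier of 13.3 kcal/mol in electronic energy above the separated molecules at B3LYP-D3(BJ)/def2-SVP in the gas phase. Between the two partners, the electronic distortion energy of partner B at B3LYP-D3(BJ)/def2-SVP in the gas phase, 33.9 kcal/mol, is larger than that of partner A, 1.2 kcal/mol. Turning to their frontier orbitals, the gap from the HOMO of partner A to the LUMO of partner B at B3LYP-D3(BJ)/def2-SVP, 6.7 eV, is smaller than the gap from the HOMO of partner B to the LUMO of partner A at B3LYP-D3(BJ)/def2-SVP, 8.1 eV. Across the whole step the calculation arrives at a reaction energy in electronic energy between the separate, relaxed molecules of the two sides at ωB97X-D/def2-SVP//B3LYP-D3(BJ)/def2-SVP in the gas phase that comes to -23.2 kcal/mol.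

The geometry of the proton comes next. The optimised path has O2-H2 measuring 0.99 Å at the reactant end of the path and O2-H2 measuring 1.03 Å at the transition state. The forecast of 1.04 Å for O2-H2 came out 0.01 Å too long, which counts as a hit. On the receiving side, the structure shows H2-O5 measuring 1.54 Å. The forecast of 1.55 Å for H2-O5 came out 0.01 Å too long, which counts as a hit. Next comes H2-O5 measuring 1.00 Å at the product end of the path.

Two bonds at O2 remain. The peroxide link appears as O2-O3 measuring 1.43 Å at the reactant end of the path, then as O2-O3 measuring 1.91 Å at the transition state. Beside it stands S4-O2 measuring 2.02 Å.

Electronic structure gives a second view of the same point. For what follows, the charges are IAO charges and the bond orders are of Wiberg's kind, in the IAO basis, at B3LYP-D3(BJ)/def2-SVP. Charge passes between the molecules: partner A has given up 0.50 e of charge at the transition state, and partner B has taken up 0.50 e of charge at the transition state. The sulfur atom carries a charge of 0.12 e on S4 at the reactant end of the path and a charge of 0.48 e on S4 at the transition state. Among the bonds, the bond order of O2-H2 at the transition state, 0.66, is larger than that of O2-O3, 0.44. In the other pair, the bond order of H2-O5 at the transition state, 0.20, is smaller than that of S4-O2, 0.52.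

How far has each bond come? O2-O3 has covered 55% of the way to its product bond order at the transition state, and S4-O2 has covered 44% of the way to its product bond order. H2-O5 has covered 20% of the way to its product bond order, and O2-H2 has covered 17% of the way to its product bond order. On average the four forming and breaking bonds stand at 34% of their change in bond order. The blind forecast that the transition state would be central does not hold: the saddle point is early. A basis as small as def2-SVP describes oxidised sulfur poorly. For steps of this kind the more reliable ωB97M-V/def2-TZVP puts the reaction energy about 13 kcal/mol lower than ωB97X-D/def2-SVP does, which would make it about -36 kcal/mol for this step. ωB97M-V/def2-TZVP also gives this step a barrier of 23.1 kcal/mol, though there it is not clearly the better level.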